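`O[CH:9]=[O:4].C=[C:1]=[C:8](C)C`

The ring of atoms comes first. Four atoms make it: C1, O4, C9 and C8. I write out the reaction that closes it: `O[CH:9]=[O:4].C=[C:1]=[C:8](C)C>>C=[C:1]1[O:4][CH:9](O)[C:8]1(C)C`.

I read the left side. In `[O:4]=[CH:9]O`, C9 carries a hydroxyl group and a hydrogen, and it is double-bonded to O4. In `C=[C:1]=[C:8](C)C`, C1 is the central carbon, with a methylene end on one side and C8 on the other, and a double bond to each. C8 carries two methyl groups. Now the right side. In `C=[C:1]1[O:4][CH:9](O)[C:8]1(C)C`, O4 is bonded to C1 and C9, and C8 is bonded to C1 and C9. The methylene end is still double-bonded to C1. The hydroxyl group stays on C9, and both methyl groups stay on C8.

Now the bonds, one at a time. C8-C9 forms. C1-O4 forms. C8-C1 drops to a single bond. C9-O4 drops to a single bond. I count two new bonds and two double bonds that become single.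

What is open? Where on the path does the transition state lie? How high is it? Do the two new bonds change together or one after the other?

I fix my terms. Barriers are counted from the complex of the two partners; unless something else is named they are given in electronic energy, in the gas phase, at B3LYP-D3(BJ)/def2-SVP. The bond orders are of Wiberg's kind, in the IAO basis.

I take the transition state now. The transition state comes at 33% of the stretch of the path in which the bonds change. Judged by how far the bond changes have come, the transition state is early.

Its height is the next thing to settle. The calculation finds a barrier in electronic energy above the complex of the two partners at B3LYP-D3(BJ)/def2-SVP in the gas phase that comes to 57.1 kcal/mol. Beside it stands a barrier in electronic energy above the complex of the two partners at ωB97M-V/def2-TZVP//B3LYP-D3(BJ)/def2-SVP in the gas phase that comes to 57.9 kcal/mol.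

Now I look into the ring again, at the two new bonds, C8-C9 and C1-O4. I want their lengths, their bond orders and the energy of the molecule there. 49% into the stretch of the path in which the bonds change, the electronic energy at B3LYP-D3(BJ)/def2-SVP in the gas phase stands at 50.0 kcal/mol above the complex of the two partners; C8-C9 is 2.01 Å long (bond order 0.56), C1-O4 is 1.79 Å long (0.64).

That leaves the question of sequence. Does the path break into stages? Along the path the bonds change in one stage. And how do the two new bonds stand against each other at the saddle point? At the transition state, C1-O4 and C8-C9 are about equally far along. Where does each one reach the middle of its change? C8-C9 reaches half of its change at 42% of the stretch of the path in which the bonds change. C1-O4 reaches half of its change at 41% of that stretch.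

I move on along the path and keep my eyes on the same two bonds in the ring. The four atoms are the same; I read their distances once again. 96% into the stretch of the path in which the bonds change, the electronic energy at B3LYP-D3(BJ)/def2-SVP in the gas phase stands at 7.4 kcal/mol above the complex of the two partners; C8-C9 is 1.67 Å long (bond order 0.87), C1-O4 is 1.42 Å long (0.97).

At 96% of that stretch the path is not yet at its end: the energy there lies 11.2 kcal/mol above the minimum at the product end of the path. The step as a whole carries a -3.8 kcal/mol reaction energy in electronic energy between the minima at the two ends of the path at B3LYP-D3(BJ)/def2-SVP in the gas phase.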